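`Clc1ccc([C@H:8]2[CH:1]=[CH:3][S:4]2)cc1`

Look at S4-C8 in this reaction, the one bond you have to break: `Clc1ccc([C@H:8]2[CH:1]=[CH:3][S:4]2)cc1>>Clc1ccc(/[CH:8]=[CH:1]/[CH:3]=[S:4])cc1`. As drawn, from left to right, this step is a four-electron ring opening of a 2H-thiete. What do you have on the left? A four-membered ring of C8, C1, C3 and S4, with a double bond between C1 and C3 and the sulfur joined to both C3 and C8. And what sits on these atoms? C8 is a stereocentre: it bears one hydrogen and a phenyl ring with a chlorine para to the point of attachment. C1 and C3 bear one hydrogen each, and S4 bears nothing beyond its two ring bonds. Now take the bonds in turn. S4-C8 breaks, and the ring is open. C3-C1 drops to a single bond. C1-C8 rises to a double bond, and so does S4-C3. What is new on the right? An open chain with no stereocentre: the aryl ring and C3 stand trans across the new double bond, and S4 is a terminal sulfur on C3. Geometries from B3LYP-D3(BJ)/def2-SVP; on them electronic energies in the gas phase, barriers from the reactant at its lowest located minimum. +0.7 kcal/mol: by so much this step's barrier moves from B3LYP/def2-SVP, 13.7 kcal/mol, to B3LYP-D3(BJ)/def2-SVP, 14.4 kcal/mol. The median move among 106 steps of its class computed alike is +0.2 kcal/mol; between -0.5 kcal/mol and +0.7 kcal/mol fall eight of ten moves: this step lies at the upper edge of that span. The class's median move is small, +0.2 kcal/mol, so it is the allowance that counts; what carries over to a next step computed alike is the barrier at B3LYP/def2-SVP plus the class's median, with an allowance of 0.7 kcal/mol, as an estimate of the barrier at B3LYP-D3(BJ)/def2-SVP: eight of ten or more of the steps counted came within the allowance. The bare distance between this step's two barriers is 0.7 kcal/mol; adding the median gives 13.9 kcal/mol and leaves 0.5 kcal/mol: within the allowance. This step belongs to the 106 steps counted. With the geometries unchanged, a better level, ωB97M-V/def2-TZVP, gives this step a barrier of 22.2 kcal/mol.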